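`N#CC[C:3]1=[CH:4][CH:1]=[CH:5][C@H:7]1[SiH3:6]`

A: In the reactant a silyl group sits on C7, and a cyanomethyl group sits on C3, the ring neighbour of C7. C7 also carries one hydrogen, and C3 carries none. The ring of the reactant has five members, all of them carbon. As drawn, its double bonds are C3-C4 and C1-C5, which leaves C7 as the one saturated ring carbon.

B: Write the step out with its labels.

A: With labels, the step is `N#CC[C:3]1=[CH:4][CH:1]=[CH:5][C@H:7]1[SiH3:6]>>N#CC[C@:3]1([SiH3:6])[CH:4]=[CH:1][CH:5]=[CH:7]1`.

The step drawn here, read from left to right, is a [1,5]-sigmatropic shift of a silyl group around a cyclopentadiene ring.

B: Which bonds does that touch?

A: Si6-C3 forms and Si6-C7 breaks. C7-C5 and C4-C1 rise to double bonds. C3-C4 and C1-C5 drop to single bonds. In the drawn product C3 is the saturated ring carbon, and it bears both the silyl group and the cyanomethyl group. C7 is now a member of the diene and keeps its one hydrogen.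

B: What would one expect from the structures alone?

A: The forecaster reasoned that the large, diffuse valence orbitals of silicon could bridge two carbons at once. The bond to the old carbon would then loosen while the bond to the new carbon would already be partly made. The forecaster pictured a single energy maximum with no hidden intermediate and no shoulder. It concluded that the path would run in one stage, with the two bonds to silicon changing together.

B: And where would the saddle point lie?

A: The forecaster judged that the product would be somewhat less stable than the reactant, on the mistaken premise that the cyanomethyl group would lose its trigonal carbon in conjugation with the diene; that group is attached through a saturated carbon, and it is the ring carbon C3 that stops being trigonal. That uphill character should nudge the transition state toward the product side. Symmetry of the shift should keep silicon midway between the two carbons, so the forecaster expected a central transition state.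

B: And the height of the barrier?

A: The forecaster assumed that no charge separation would be required. It expected the uphill character to add to the barrier of the shift itself.

B: Then on to the calculation. What is there to watch along the path?

A: The two contacts of Si6, one to C7 and one to C3. The bond orders are of Wiberg's kind, in the IAO basis. Energies are given in electronic energy at B3LYP-D3(BJ)/def2-SVP in the gas phase, unless something else is named, and a barrier is counted from the minimum at the reactant end of the path. Look at silicon between its two ring carbons: 26% into the stretch of the path in which the bonds change, the electronic energy at B3LYP-D3(BJ)/def2-SVP in the gas phase stands at 8.1 kcal/mol above the minimum at the reactant end of the path; Si6-C3 is 2.45 Å long (bond order 0.12), Si6-C7 is 1.98 Å long (0.72).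

B: Where along that stretch does the saddle point come?

A: The transition state comes at 55% of the stretch of the path in which the bonds change. The blind forecast that the transition state would be central holds: judged by how far the bond changes have come, the transition state is central.

B: How high does it stand?

A: The climb comes out as a 15.4 kcal/mol barrier in electronic energy above the minimum at the reactant end of the path at B3LYP-D3(BJ)/def2-SVP in the gas phase. Beside it stands a 13.8 kcal/mol barrier in electronic energy above the minimum at the reactant end of the path at ωB97M-V/def2-TZVP//B3LYP-D3(BJ)/def2-SVP in the gas phase. On the height, the blind forecast of 16.0 kcal/mol for the barrier in electronic energy above the minimum at the reactant end of the path at B3LYP-D3(BJ)/def2-SVP in the gas phase was 0.6 kcal/mol too high, which counts as a hit.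

B: At what point is each of the two silicon bonds half changed?

A: Si6-C3 is half changed at 54% of the stretch of the path in which the bonds change, and Si6-C7 is half changed at 54% of that stretch. Concerning the sequence of the two, the blind forecast that the two bonds would change together along the path is left without a verdict here.

B: And the profile as a whole?

A: The forecast that the path would run in one stage holds: the path runs in one stage.

B: What is there to look at on the far side of the saddle point?

A: The same two contacts of silicon: 75% into the stretch of the path in which the bonds change, the electronic energy at B3LYP-D3(BJ)/def2-SVP in the gas phase stands at 10.9 kcal/mol above the minimum at the reactant end of the path; Si6-C3 is 2.02 Å long (bond order 0.66), Si6-C7 is 2.37 Å long (0.17). The point at 75% of that stretch is not the path's end: its energy stands 7.4 kcal/mol above the minimum at the product end of the path. The step carries a 3.5 kcal/mol reaction energy in electronic energy between the minima at the two ends of the path at B3LYP-D3(BJ)/def2-SVP in the gas phase.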